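`[H]/N=[C:4]([C:5](=O)O)/[CH:6]=[CH:8]\[CH3:2]`

Let us start with the bonds that have to be made and broken. C5-H2 forms. C2-H2 breaks. C5-C4 breaks. We write the whole step on the board as `[H]/N=[C:4]([C:5](=O)O)/[CH:6]=[CH:8]\[CH3:2]>>N=[C:4]=[CH:6][CH:8]=[CH2:2].O=[CH:5]O`. Our reactant is `[H]/N=C(/C=C\C)C(=O)O`, and it leaves as two molecules, `C=CC=C=N` and `O=CO`.

Now we follow the carbon chain between the two ends. C2 is the methyl carbon that carries H2, and it is joined to C8. C8 is drawn with a double bond to C6, and C6 is joined to C4, the imine carbon that holds the carboxyl carbon C5. As H2 leaves C2 and the carboxyl group leaves C4, the chain rearranges. C2-C8 rises to a double bond. C6-C8 drops to a single bond. C4-C6 rises to a double bond. Counting H2, C2, C8, C6, C4 and C5, we see that at the saddle point the reacting atoms form a ring of six atoms.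

The saddle point and the minima on both sides of it were optimised at B3LYP-D3(BJ)/def2-SVP, and every other level we discuss is a single point on those geometries. What do we want to know? How high is the barrier for passing H2 across to C5 while the carboxyl group departs? And how does that number differ among the levels we have for this one saddle point?

A word on bookkeeping as we reach the energies: what follows is electronic energy at B3LYP-D3(BJ)/def2-SVP in the gas phase wherever nothing else is named, with each barrier counted from the minimum at the reactant end of the path.

Taking the levels one after another, on the geometries optimised at B3LYP-D3(BJ)/def2-SVP, the saddle point's and those of the minima on both sides, the barrier in electronic energy above the minimum at the reactant end of the path in the gas phase comes to 62.1 kcal/mol at B3LYP-D3(BJ)/def2-SVP, 63.2 kcal/mol at B3LYP/def2-SVP and 66.4 kcal/mol at M06-2X/def2-TZVP.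

Next we ask what the two fragments cost relative to the starting acid. At the geometry's own level we find a 26.8 kcal/mol reaction energy in electronic energy between the minima at the two ends of the path at B3LYP-D3(BJ)/def2-SVP in the gas phase. The single points on the same structures yield a 26.3 kcal/mol reaction energy in electronic energy between the minima at the two ends of the path at B3LYP/def2-SVP//B3LYP-D3(BJ)/def2-SVP in the gas phase. The third level has a 25.7 kcal/mol reaction energy in electronic energy between the minima at the two ends of the path at M06-2X/def2-TZVP//B3LYP-D3(BJ)/def2-SVP in the gas phase.

Now we come to the shifts in the barrier against the geometry's own level, in the same order of levels. For our saddle point, going from B3LYP-D3(BJ)/def2-SVP to B3LYP/def2-SVP//B3LYP-D3(BJ)/def2-SVP, in electronic energy in the gas phase, raises the barrier, counted from the minimum at the reactant end of the path, by 1.1 kcal/mol. Turning to the third level, going from B3LYP-D3(BJ)/def2-SVP to M06-2X/def2-TZVP//B3LYP-D3(BJ)/def2-SVP, in electronic energy in the gas phase, raises the barrier, counted from the minimum at the reactant end of the path, by 4.3 kcal/mol.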